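Which bonds have to be made and broken in `O=[C:4]([CH:7]=[N+:2]=[N-:3])[CH2:1]Cc1ccncc1>>[N:3]#[N:2].O=[C:4]=[CH:7][CH2:1]Cc1ccncc1`?

As drawn, from left to right, this step is a Wolff rearrangement.

C1-C7 has to form, and C1-C4 and C7-N2 have to break. Let us read this off the structures, beginning with the left side. The starting material is one molecule, `[N-:3]=[N+:2]=[CH:7][C:4](=O)[CH2:1]Cc1ccncc1`. C4 is a ketone carbon: it carries the oxygen by a double bond and has two carbon neighbours, C1 and C7. C7 carries one hydrogen and is joined by a double bond to N2. N2 bears a formal plus charge and is joined by a double bond to the end atom N3, which bears a formal minus charge. C7, N2 and N3 make up a diazo group. C1 is a methylene carbon, and its further neighbour is an unlabelled methylene carbon. That carbon is joined to a pyridine ring, at the position across the ring from the ring nitrogen. The ring has six atoms, and it stands unchanged on both sides of the arrow, as does the unlabelled methylene carbon.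

The right side holds two molecules, `[N:3]#[N:2]` and `O=[C:4]=[CH:7][CH2:1]Cc1ccncc1`. With C7-N2 broken, N2 and N3 form dinitrogen: N2-N3 rises to a triple bond, and neither atom bears a formal charge. With C1-C4 broken and C1-C7 formed, the chain with the pyridine ring stands on C7, which still carries its hydrogen. C4-C7 rises to a double bond, so C4 now bears two double bonds, one to the oxygen and one to C7: the new group is a ketene.

B3LYP-D3(BJ)/def2-SVP, gas phase, for energies, geometries and harmonic frequencies alike; in this class one molecule passes through the saddle point, and both barriers count from the reactant at its lowest located minimum.

The energy that vibrations keep at absolute zero, the zero-point energy, differs between starting point and saddle point: that difference is added.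

A correction of -3.5 kcal/mol leads from 44.2 kcal/mol in electronic energy to 40.7 kcal/mol with zero-point energy.

104 reactions of the class are counted: their median correction is -3.6 kcal/mol, and four of five run from -3.9 kcal/mol to -3.3 kcal/mol.

What to try on a further reaction of the class: take off 3.6 kcal/mol, allow a margin of 0.3 kcal/mol; at least four cases in five stayed inside that.

What the median correction gives here, 40.6 kcal/mol, misses the computed 40.7 kcal/mol by 0.1 kcal/mol: inside the margin.

How often such an estimate holds was counted on some computed cases of the class; for further cases it may hold less often.

B3LYP-D3(BJ)/def2-SVP puts this step's electronic barrier too high: on the same geometries ωB97M-V/def2-TZVP gives 35.2 kcal/mol.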